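`COC1=[CH:2][C@@:3]2(C(C)(C)C)[N:7]=[N:9][C@@H:8]1[N:10]=[N:5]2`

Take the bonds C3-N5 and N10-C8, and find them in the reaction as drawn: `COC1=[CH:2][C@@:3]2(C(C)(C)C)[N:7]=[N:9][C@@H:8]1[N:10]=[N:5]2>>COc1[cH:8][n:9][n:7][c:3](C(C)(C)C)[cH:2]1.[N:10]#[N:5]`. As drawn, from left to right, this step is a retro-Diels-Alder loss of dinitrogen from the bicyclic adduct of an azine and an alkyne.

What is the molecule on the left? It is a bicycle with C3 and C8 as bridgeheads and three bridges of two atoms each between them: N7 and N9, N5 and N10, and C2 with the carbon that carries the methoxy group. What stands on the right? Two molecules: a pyridazine, whose six-membered ring holds C2, C3, N7, N9, C8 and the methoxy-bearing carbon, and dinitrogen, made of N5 and N10.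

Which bonds are gone? C3-N5 and N10-C8 break. Which are new? Between atoms that were apart, none forms. N5-N10 rises to a triple bond. The ring bonds C3-N7, C3-C2 and C8-N9, single on the left, gain double-bond character. N9-N7, double on the left, drops to a single bond in a Kekulé drawing of the ring.

What sits at the reacting atoms? C3 bears the tert-butyl group and C8 a hydrogen atom. You can also read off that C3 and C8 are stereocentres on the left, and that the pyridazine has none.

The two reaction energies told here are taken between the separate, relaxed molecules of the two sides, as the product side's energy less the reactant side's; the geometries, the harmonic frequencies and the energies all come from one level, B3LYP-D3(BJ)/def2-SVP in the gas phase; the class is one in which one molecule becomes two; free energies are for ideal gases at 298.15 K, each species at 1 atm; the entropy term of a correction is minus that temperature times the change of entropy, so a loss of entropy gives it a plus sign. For this step the calculation gives a reaction energy of -60.5 kcal/mol in electronic energy and of -73.7 kcal/mol in free energy: its correction is -13.2 kcal/mol. Where one molecule moved and turned freely there are two, and some vibration has become free motion: the entropy term alone comes to -12.6 kcal/mol; what is left of the correction, -0.6 kcal/mol, is zero-point energy and thermal enthalpy. Class aside, over 8,900 computed steps in which one molecule becomes two, none larger than 27 non-hydrogen atoms, the median of the corrections is -15.2 kcal/mol and four in five fall between -17.1 kcal/mol and -13.4 kcal/mol; where no class is known, the rule by the count of molecules serves: take 15.2 kcal/mol off the electronic reaction energy and keep a margin of 1.9 kcal/mol. That margin comes from the steps counted, most of which lose a small molecule, and does not hold for every class: many steps that split a molecule take off about 18 kcal/mol. Among 54 counted steps of this class the median correction is -13.4 kcal/mol; -14.3 kcal/mol to -13.1 kcal/mol holds four in five; this step lies inside that range. The class's rule gives a further step's reaction energy in free energy as its electronic reaction energy less 13.4 kcal/mol, and its margin is 0.9 kcal/mol (that range's widest reach from the median: at least four in five of the counted corrections are inside that margin); what the margin covers is the correction's spread, not the error of a reaction energy. For this step the count of molecules alone leads to -75.7 kcal/mol, the calculation to -73.7 kcal/mol: a gap of 2.0 kcal/mol, outside the count's margin of 1.9 kcal/mol. With the class known, -60.5 kcal/mol less 13.4 kcal/mol comes to -73.9 kcal/mol, which leaves 0.2 kcal/mol to the computed -73.7 kcal/mol, inside the class's margin of 0.9 kcal/mol; here the class's rule comes nearer.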